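`Fc1cccc([C@H:3]2[CH2:5][C:4](C(F)(F)F)=[N:2]2)c1>>Fc1cccc(/[CH:3]=[N:2]/[C:4](C(F)(F)F)=[CH2:5])c1`

`CCC(=O)[C@H:3]1[CH2:5][C:4](C(F)(F)F)=[N:2]1>>CCC(=O)/[CH:3]=[N:2]/[C:4](C(F)(F)F)=[CH2:5]`

One class holds both reactions shown: taken from left to right as drawn, either one is a four-electron ring opening of a 1-azetine.

A single group separates the two reactions: the 3-fluorophenyl member has a 3-fluorophenyl ring on C3 where the propanoyl member has a propanoyl group. On the left-hand side of either reaction stands a four-membered ring of N2, C3, C5 and C4, in which C4 and N2 are doubly bonded; C4 carries a trifluoromethyl group, C5 two hydrogens, and the stereocentre C3 one hydrogen and the varied group. On the right-hand side of either reaction stands an open chain: the varied group on C3, then N2, then C4 with its trifluoromethyl group, and C5 as a methylene end. In both reactions C5-C3 breaks and the ring is gone. N2-C3 rises to a double bond, C5-C4 rises to a double bond, and C4-N2 drops to a single bond. On the right-hand side C3 is no longer a stereocentre. The varied group stands on C3 on both sides, directly on an atom whose bonds change: on the left on a ring carbon bonded to N2 and C5, on the right on a chain end doubly bonded to N2. In the 3-fluorophenyl member a ring carbon of the group is the atom bonded to C3, and the fluorine sits further off, meta to that link. In the propanoyl member the carbonyl carbon is bonded to C3, and the oxygen and the ethyl end sit further off.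

Structures are not part of the comparison: reactants and products are those optimised at B3LYP-D3(BJ)/def2-SVP for both levels; lower means further towards the negative; at 1.0 kcal/mol or less apart, two reaction energies are too close to call; either member's reaction energy is a difference between the reactant and the product, each at its lowest located minimum: right-hand side less left-hand side; the reaction energies compared are electronic ones, for the gas phase.

For the reaction energy at M06-2X/def2-TZVP the calculation returns -11.0 kcal/mol for the 3-fluorophenyl member and -6.7 kcal/mol for the propanoyl member; the difference comes to 4.3 kcal/mol, and the lower value belongs to the 3-fluorophenyl member.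

At ωB97M-V/def2-TZVP, -7.9 kcal/mol is computed as the reaction energy of the 3-fluorophenyl member, -4.0 kcal/mol as that of the propanoyl member; the 3-fluorophenyl member's reaction energy is the lower of the two, by 3.9 kcal/mol.

Run the propanoyl member's reaction forwards and the 3-fluorophenyl member's backwards, on paper: the energy of that exchange is the propanoyl member's reaction energy less the 3-fluorophenyl member's.

The step from M06-2X/def2-TZVP to ωB97M-V/def2-TZVP changes the reaction energy of the 3-fluorophenyl member by +3.1 kcal/mol and that of the propanoyl member by +2.7 kcal/mol: the difference goes from +4.3 kcal/mol to +3.9 kcal/mol, a change of 0.4 kcal/mol.

From 336 reactions of this class 399 pairs were formed and counted: by size, reaction energies shift by 2.1 kcal/mol in the median and differences change by 0.2 kcal/mol; eight in ten differences change by no more than 0.6 kcal/mol; a lower member can be named at M06-2X/def2-TZVP in 296 pairs: at ωB97M-V/def2-TZVP the same member is lower in 273, the other in none, and the call is too close in 23; that count includes this pair.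

On a further pair from this class, the difference at M06-2X/def2-TZVP is kept as the estimate at ωB97M-V/def2-TZVP, with 0.6 kcal/mol either way covering eight cases out of ten; of the 296 ranked pairs the ranking survives in 273; one reaction energy alone shifts by 2.1 kcal/mol in the median, at least double the 0.2 kcal/mol of a difference; whether either level is right in itself, these counts do not say.

This pair's own difference changes by 0.4 kcal/mol between the two settings, within the rule's 0.6 kcal/mol; the ranking is the same both times: the 3-fluorophenyl member lies lower at M06-2X/def2-TZVP and at ωB97M-V/def2-TZVP.

How often such an estimate holds was counted on some computed cases of the class; for further cases it may hold less often.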